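The bonds to be made and broken are read from the labelled scheme `CC(=O)[CH:2]=[N+:5]=[N-:3].C[N:7]=[CH2:8]>>CC(=O)[C@H:2]1[N:5]=[N:3][N:7](C)[CH2:8]1`. As drawn, from left to right, this step is a 1,3-dipolar cycloaddition of a diazo compound to an imine. Two bonds form: C2-C8 joins the diazo carbon to the imine carbon, and N3-N7 joins the terminal diazo nitrogen to the imine nitrogen. No bond breaks completely; C2-N5 drops to a single bond, and C8-N7 drops to a single bond. The diazo compound `CC(=O)[CH:2]=[N+:5]=[N-:3]` has an acetyl group and one hydrogen on C2, with a formal positive charge on N5 and a formal negative charge on N3. The imine `[CH2:8]=[N:7]C` has a methyl group on N7 and two hydrogens on C8, its methylene end. The product `CC(=O)[C@@H:2]1[CH2:8][N:7](C)[N:3]=[N:5]1` carries no formal charges and holds a five-membered ring of C2, N5, N3, N7 and C8, with a double bond between N5 and N3. C2 is drawn as a stereocentre in it. The geometries come from B3LYP-D3(BJ)/def2-SVP and stay the same at both levels; the energies are electronic, in the gas phase; reaction energies are differences between the separate, relaxed molecules of the two sides. This step's reaction energy is -23.2 kcal/mol at B3LYP-D3(BJ)/def2-SVP and -16.0 kcal/mol at B3LYP-D3(BJ)/def2-TZVP; that is a shift of +7.2 kcal/mol. In this class, with 68 steps counted, shifts run from +5.6 kcal/mol to +8.4 kcal/mol in eight cases of ten, with a median of +6.8 kcal/mol; among those counted, this step lies inside that span. For a further step in this class, its reaction energy at B3LYP-D3(BJ)/def2-SVP plus 6.8 kcal/mol stands for the one at B3LYP-D3(BJ)/def2-TZVP, allowing 1.6 kcal/mol, that span's farthest reach from its median; such a margin covers the move from one level to the other and says nothing of the error left at the second. Applied to this step, the rule turns -23.2 kcal/mol into -16.4 kcal/mol (plus 6.8 kcal/mol), where B3LYP-D3(BJ)/def2-TZVP gives -16.0 kcal/mol, a gap of 0.4 kcal/mol, inside the margin. With the geometries unchanged, a better level, ωB97M-V/def2-TZVP, gives this step a reaction energy of -23.9 kcal/mol.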